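Start with what sits on the reacting atoms. In the ketene `O=[C:5]=[CH:7]F`, C7 carries a fluorine and a hydrogen, and C5 next to it carries the ketene oxygen. In the aldehyde `[O:4]=[CH:3]CC1CCCC1`, C3 carries a hydrogen and a methylene that leads to a cyclopentane ring, and O4 is the carbonyl oxygen. The bonds C7-C3 and C5-O4 form. C7-C5 drops to a single bond, and C3-O4 drops to a single bond. The product `O=C1O[C@@H](CC2CCCC2)[C@H]1F` is a lactone with a four-membered ring.

The forecaster pictured O4 attacking C5 ahead of the closure of C7 onto C3, with partial separation of charge on the way. The forecaster expected the fluorine on C7 to pull electron density from the ketene and make C5 a better acceptor for O4. It thought the alkyl group on C3 would give weak help to the positive charge there. It reasoned that no Lewis acid or solvent would be there to stabilise that charge, and that the barrier should therefore stay up. For the reaction energy the forecaster reasoned that trading two pi bonds for two sigma bonds would pay, and that the high energy of the fluorinated ketene should outweigh the cost of the four-membered ring.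

Barriers are counted from the complex of the two partners; unless something else is named they are given in electronic energy, in the gas phase, at ωB97M-V/def2-TZVP//B3LYP-D3(BJ)/def2-SVP. For this ring closure the calculation gives a 17.6 kcal/mol barrier in electronic energy above the complex of the two partners at ωB97M-V/def2-TZVP//B3LYP-D3(BJ)/def2-SVP in the gas phase. The blind forecast of 31.0 kcal/mol for the barrier in electronic energy above the complex of the two partners at ωB97M-V/def2-TZVP//B3LYP-D3(BJ)/def2-SVP in the gas phase was 13.4 kcal/mol too high. Across the whole step, the computed result is a -39.6 kcal/mol reaction energy in electronic energy between the minima at the two ends of the path at ωB97M-V/def2-TZVP//B3LYP-D3(BJ)/def2-SVP in the gas phase. On the product side, the blind forecast of -27.0 kcal/mol for the reaction energy in electronic energy between the minima at the two ends of the path at ωB97M-V/def2-TZVP//B3LYP-D3(BJ)/def2-SVP in the gas phase was 12.6 kcal/mol too high.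

Now take the same saddle point and change the kind of energy. The first correction brings an 18.6 kcal/mol barrier in electronic energy with zero-point energy above the complex of the two partners at ωB97M-V/def2-TZVP//B3LYP-D3(BJ)/def2-SVP in the gas phase. Measured on the geometry's own method, going from electronic energy to electronic energy with zero-point energy at B3LYP-D3(BJ)/def2-SVP in the gas phase moves the barrier, counted from the complex of the two partners, by 1.0 kcal/mol, which counts as about the same.

The enthalpy of activation is the heat that must go in to carry the complex up to the saddle point at constant pressure. Next comes a 17.3 kcal/mol barrier in enthalpy above the complex of the two partners at ωB97M-V/def2-TZVP//B3LYP-D3(BJ)/def2-SVP in the gas phase. Again on the geometry's own method, going from electronic energy to enthalpy at B3LYP-D3(BJ)/def2-SVP in the gas phase moves the barrier, counted from the complex of the two partners, by 0.4 kcal/mol, which counts as about the same.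

A chemist planning a reaction looks for the free energy, and here that is a 21.4 kcal/mol barrier in free energy (harmonic, 1 atm) above the complex of the two partners at ωB97M-V/def2-TZVP//B3LYP-D3(BJ)/def2-SVP in the gas phase. The matching step from the geometry's own method is this: going from electronic energy to free energy (harmonic, 1 atm) at B3LYP-D3(BJ)/def2-SVP in the gas phase raises the barrier, counted from the complex of the two partners, by 3.8 kcal/mol. With the low modes handled another way, the figure is a 20.5 kcal/mol barrier in free energy (low modes after Grimme, 1 atm) above the complex of the two partners at ωB97M-V/def2-TZVP//B3LYP-D3(BJ)/def2-SVP in the gas phase. In that treatment, going from electronic energy to free energy (low modes after Grimme, 1 atm) at B3LYP-D3(BJ)/def2-SVP in the gas phase raises the barrier, counted from the complex of the two partners, by 2.8 kcal/mol. The other standard state gives a 21.4 kcal/mol barrier in free energy (harmonic, 1 M) above the complex of the two partners at ωB97M-V/def2-TZVP//B3LYP-D3(BJ)/def2-SVP in the gas phase and a 20.5 kcal/mol barrier in free energy (low modes after Grimme, 1 M) above the complex of the two partners at ωB97M-V/def2-TZVP//B3LYP-D3(BJ)/def2-SVP in the gas phase.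

Now keep the structures and swap the method: on the geometries optimised at B3LYP-D3(BJ)/def2-SVP, the saddle point's and those of the minima on both sides, the barrier in electronic energy above the complex of the two partners in the gas phase comes to 15.8 kcal/mol at B3LYP-D3(BJ)/def2-SVP, 15.7 kcal/mol at B3LYP/6-31G(d), 14.3 kcal/mol at B3LYP-D3(BJ)/6-31G(d), 19.4 kcal/mol at ωB97X-D/6-311+G(d,p) and 17.6 kcal/mol at ωB97M-V/def2-TZVP. Going through them one at a time, set against B3LYP-D3(BJ)/def2-SVP, B3LYP/6-31G(d)//B3LYP-D3(BJ)/def2-SVP moves the barrier, counted from the complex of the two partners, by 0.1 kcal/mol, which counts as about the same, both in electronic energy in the gas phase. Next, set against B3LYP-D3(BJ)/def2-SVP, B3LYP-D3(BJ)/6-31G(d)//B3LYP-D3(BJ)/def2-SVP lowers the barrier, counted from the complex of the two partners, by 1.5 kcal/mol, both in electronic energy in the gas phase. Finally, set against B3LYP-D3(BJ)/def2-SVP, ωB97X-D/6-311+G(d,p)//B3LYP-D3(BJ)/def2-SVP raises the barrier, counted from the complex of the two partners, by 3.6 kcal/mol, both in electronic energy in the gas phase.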